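`C/[N:6]=[N+:7](\C)[N-:3]C(=O)C(F)(F)F.Br[C:4]#[CH:2]>>C[N:6]1[N:7](C)[N:3](C(=O)C(F)(F)F)[C:4](Br)=[CH:2]1`

`CC[N-:3]/[N+:7](C)=[N:6]/C.Br[C:4]#[CH:2]>>CC[N:3]1[N:7](C)[N:6](C)[CH:2]=[C:4]1Br`

Read from left to right, both reactions drawn here are of one class: each is a 1,3-dipolar cycloaddition of an azimine to an alkyne.

The trifluoroacetyl member and the ethyl member share one alkyne, bromoethyne, a terminal alkyne with bromine on C4 and hydrogen on C2. They also share the skeleton of the azimine, a chain of three nitrogen atoms running N6, N7, N3. N6 carries a methyl group and is joined to N7 by a double bond; N7 carries a second methyl group and the formal positive charge; N3, at the other end of the chain, carries the formal negative charge. In both reactions two bonds form, N6-C2 and N3-C4, and none is drawn as breaking. N6-N7 drops to a single bond, and the triple bond C2-C4 becomes a double bond. The one group that is changed stands on N3, an atom that gains a bond: in the trifluoroacetyl member it is a trifluoroacetyl group, joined through its carbonyl carbon, and in the ethyl member an ethyl group, joined through its methylene carbon. Each product is a neutral five-membered ring of N6, N7, N3, C4 and C2, and every substituent keeps its atom.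

The energies in both media rest on the geometries optimised in the gas phase; either member's barrier starts from the separated molecules; every barrier below is an electronic energy at B3LYP-D3(BJ)/def2-SVP; at 1.0 kcal/mol or less a gap counts as too close to call.

In the gas phase one finds a barrier of 7.8 kcal/mol for the trifluoroacetyl member and of 12.2 kcal/mol for the ethyl member; the trifluoroacetyl member's is the lower by 4.4 kcal/mol.

In a conductor-like polarizable continuum model of toluene the calculation gives 10.1 kcal/mol for the trifluoroacetyl member and 13.5 kcal/mol for the ethyl member: the two lie 3.4 kcal/mol apart, and the trifluoroacetyl member has the lower barrier.

The change from the gas phase to the conductor-like model of toluene moves the trifluoroacetyl member's barrier by +2.3 kcal/mol and the ethyl member's by +1.3 kcal/mol; the ethyl member's barrier less the trifluoroacetyl member's makes a gap of +4.4 kcal/mol before the change and of +3.4 kcal/mol after, a move of 1.0 kcal/mol.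

Taking the counted pairs of the class together, 532 pairs of 359 reactions, the same change of medium moves a barrier by 2.0 kcal/mol in the median and a pair's gap by 0.6 kcal/mol, sizes without sign; eight of ten gaps move by 1.2 kcal/mol or less; of the 355 pairs whose gap is called in the gas phase, the order is kept in the conductor-like model of toluene by 325, turned round by 2 and too close to call for 28; the count holds this pair too.

Should a further pair of this class come up, the gap in the conductor-like model of toluene is estimated as the gap in the gas phase, plus or minus 1.2 kcal/mol in eight cases of ten; a single barrier is another matter: its median move, 2.0 kcal/mol, is at least twice the gap's, 0.6 kcal/mol; these numbers leave aside how near the continuum model comes to the truth.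

With 1.0 kcal/mol, the move of this pair's gap lies within the 1.2 kcal/mol that eight of ten keep; the trifluoroacetyl member has the lower barrier in the gas phase and in the conductor-like model of toluene alike: the order holds.

How often such an estimate holds was counted on some computed cases of the class; for further cases it may hold less often.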